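`C[C-:9]=[N+:1]=[O:8].[H]/N=[CH:6]/[O:4]N`

I start with the bonds. C9-O4 forms. C6-O8 forms. C6-O4 breaks. That is the whole list of bonds made and unmade, and I commit to it.

Now the molecules. One is `C[C-:9]=[N+:1]=[O:8]`. It has a methyl group on C9, a formal negative charge on C9 and a formal positive charge on N1, with O8 at the end. The other is `[H]/N=[CH:6]/[O:4]N`. Here C6 carries an imine nitrogen on one side and O4 on the other, and O4 carries an amino group.

What does the step do with them? O4 leaves C6 and takes its amino group along to C9. O8 takes the vacant place on C6. I read the result in `[H]/N=[CH:6]/[O:8]/[N:1]=[C:9](/C)[O:4]N`. The chain now runs from C6 through O8 and N1 to C9, and C9 holds both the methyl group and O4. The formal charges are gone in the drawing.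

Which atoms take part at the saddle point? I count C9, N1, O8, C6 and O4. At the transition state the reacting atoms form a ring of five atoms. The product as drawn is an open chain.

The geometry of the saddle point, and of the minima on both sides, was optimised at B3LYP-D3(BJ)/def2-SVP. Every other level is a single point on those structures.

My questions are these. How high is the barrier at the geometry's own level? What do the other levels give for it? How does the number move from level to level?

One convention before any energy: energies are given in electronic energy at B3LYP-D3(BJ)/def2-SVP in the gas phase, unless something else is named, and a barrier is counted from the separated molecules.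

I take all the barriers in one go: keeping the structures of the saddle point and of the minima on both sides as B3LYP-D3(BJ)/def2-SVP gave them, the barrier in electronic energy above the separated molecules in the gas phase is 34.4 kcal/mol at B3LYP-D3(BJ)/def2-SVP, 40.1 kcal/mol at B3LYP/def2-SVP, 37.7 kcal/mol at M06-2X/def2-TZVP and 34.0 kcal/mol at ωB97M-V/def2-TZVP.

Now the shifts against the geometry's own level, in the same order. I begin with the same name minus its correction term: going from B3LYP-D3(BJ)/def2-SVP to B3LYP/def2-SVP//B3LYP-D3(BJ)/def2-SVP, in electronic energy in the gas phase, raises the barrier, counted from the separated molecules, by 5.7 kcal/mol.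

Next level in line: going from B3LYP-D3(BJ)/def2-SVP to M06-2X/def2-TZVP//B3LYP-D3(BJ)/def2-SVP, in electronic energy in the gas phase, raises the barrier, counted from the separated molecules, by 3.3 kcal/mol.

One level remains: going from B3LYP-D3(BJ)/def2-SVP to ωB97M-V/def2-TZVP//B3LYP-D3(BJ)/def2-SVP, in electronic energy in the gas phase, moves the barrier, counted from the separated molecules, by 0.4 kcal/mol, which counts as about the same.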